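The bonds to be made and broken can be read from the labels of the reaction as drawn: `C[c:4]1[cH:3][cH:2]c(=O)o[cH:8]1.O=[N+]([O-])c1ccc([C:1]#[CH:5])cc1>>C[C:4]1=[CH:3][C@H:2]2C(=O)O[C@@H:8]1[C:1](c1ccc([N+](=O)[O-])cc1)=[CH:5]2`. As drawn, from left to right, this step is a Diels-Alder reaction of a 2-pyrone with an alkyne. Two bonds form, C2-C5 and C8-C1, and no bond breaks; the remaining changes are changes of order between atoms that stay joined. The pyrone `C[c:4]1[cH:3][cH:2]c(=O)o[cH:8]1` is a six-membered ring of five carbons and one oxygen. Going round from the ring oxygen, C8 carries a hydrogen, C4 the methyl group, and C3 and C2 a hydrogen each; the next carbon is the carbonyl carbon of the ester group, bonded to the ring oxygen. The reacting ends of the ring are therefore C8, bonded to the ring oxygen, and C2, bonded to the carbonyl carbon, with C3 and C4 between them. The alkyne `O=[N+]([O-])c1ccc([C:1]#[CH:5])cc1` has C1 and C5 joined by a triple bond. C1 carries a phenyl ring with a nitro group opposite the alkyne, and C5 is the terminal carbon, with its hydrogen. As drawn, C2 pairs with C5, and C8 pairs with the aryl-bearing C1. C2-C3 drops to a single bond, C4-C8 drops to a single bond, and C3-C4 rises to a double bond. C5-C1 changes from a triple bond to a double bond. The product `C[C:4]1=[CH:3][C@H:2]2C(=O)O[C@@H:8]1[C:1](c1ccc([N+](=O)[O-])cc1)=[CH:5]2` has a new six-membered carbocycle, made up of C2, C3, C4, C8, C1 and C5, and the ester group now spans C2 and C8 as a bridge. C2 bears its hydrogen, C3, C5 and the carbonyl carbon; C8 bears its hydrogen, the oxygen, C4 and C1. On geometries from B3LYP-D3(BJ)/def2-SVP throughout: electronic energies in the gas phase, with barriers from the separated molecules. At B3LYP/def2-SVP this step's barrier is 27.8 kcal/mol, at B3LYP-D3(BJ)/def2-SVP 17.7 kcal/mol: a move by -10.1 kcal/mol. Among the 77 steps of its class computed alike the median move is -10.0 kcal/mol; between -11.0 kcal/mol and -8.9 kcal/mol lie eight of ten: this step lies inside that span. What to allow for on a next step of this class computed alike: 1.1 kcal/mol around the barrier at B3LYP/def2-SVP with the class's median added, as in eight of ten or more of these steps. This step's own sum, 17.8 kcal/mol, misses its barrier at B3LYP-D3(BJ)/def2-SVP by 0.1 kcal/mol: within the allowance; taken as it is, the barrier at B3LYP/def2-SVP misses that at B3LYP-D3(BJ)/def2-SVP by 10.1 kcal/mol; this step is itself among the 77 steps counted.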